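`[H]/N=C(/C)[C:9](=O)[C:3]#[N:4]`

Look at the four reactants before you think about any energy. Each has a carbonyl carbon, C9, that carries a cyano group through C3, and N4 sits at the outer end of that cyano group. Written out for the 1-iminoethyl member, the change is `[H]/N=C(/C)[C:9](=O)[C:3]#[N:4]>>[H]/N=C(/C)[C:9](=O)[N+:4]#[C-:3]`. What has to happen? The C9-C3 bond breaks and the C9-N4 bond forms, and the cyano unit ends up attached to the carbonyl carbon through nitrogen. In the product as drawn, N4 bears a formal positive charge and C3 a formal negative one. The three reacting atoms, C9, C3 and N4, form a ring of three atoms at the transition state, and that holds for each of the four members.

What differs from member to member? Only the group on C9, which means it sits directly on one of the reacting atoms. Take the members in turn. In `[H]/N=C(/C)[C:9](=O)[C:3]#[N:4]` the neighbour of C9 is the carbon of a carbon-nitrogen double bond that also carries a methyl group. In `[N:4]#[C:3][C:9](=O)N=C=O` the neighbour is a nitrogen, the inner end of the isocyanato group. In `CC(C)(C)[C:9](=O)[C:3]#[N:4]` it is a saturated carbon with three methyl groups. In `CC#C[C:9](=O)[C:3]#[N:4]` it is an alkyne carbon. You can group them as drawn: three members are joined to C9 through carbon and one through nitrogen; three have a multiple bond next to C9 and one has only single bonds there.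

Now suppose you had nothing but these drawings. How would you rank the barriers? A forecaster who saw only the structures reasoned that the bridged arrangement would give the cyano unit the character of a cyanide anion and the acyl part the character of an acylium ion. The barrier should then depend on how well the group on C9 supports positive charge on that carbon. The forecaster thought that the tert-butyl group would push electron density toward C9 with nothing pulling the other way, and it expected this member to have the lowest barrier. The isocyanato nitrogen should be able to lend its lone pair to C9, but the forecaster argued that this pair would be partly committed to the neighbouring cumulated carbonyl, and it expected second place for this member. The prop-1-ynyl group was expected to offer some conjugation, yet the forecaster judged that an alkynyl carbon would help a cation only a little, which would put it third. The 1-iminoethyl group was thought to drain density from the carbonyl, and the forecaster expected its barrier to be the highest.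

Before any energy, you need the convention: barriers are counted from the minimum at the reactant end of the path; unless something else is named they are given in electronic energy, in the gas phase, at ωB97M-V/def2-TZVP//B3LYP-D3(BJ)/def2-SVP. On the ranking, the blind forecast that the barriers would rise in the order the tert-butyl member, the isocyanato member, the prop-1-ynyl member and the 1-iminoethyl member holds as far as the calculation tells them apart: in rising order of the barrier in electronic energy above the minimum at the reactant end of the path at ωB97M-V/def2-TZVP//B3LYP-D3(BJ)/def2-SVP in the gas phase: the tert-butyl member, 39.8 kcal/mol; the 1-iminoethyl member, 41.5 kcal/mol, and the prop-1-ynyl member, 42.4 kcal/mol, and the isocyanato member, 42.5 kcal/mol, about the same. How wide is the whole series? The four climbs span a range of 2.7 kcal/mol between the lowest and the highest value of the barrier in electronic energy above the minimum at the reactant end of the path at ωB97M-V/def2-TZVP//B3LYP-D3(BJ)/def2-SVP in the gas phase in the series.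

Which other quantity changes from member to member? Start with the reaction energy, one member at a time. For the first structure above, the two minima are separated by a reaction energy of 11.1 kcal/mol in electronic energy between the minima at the two ends of the path at ωB97M-V/def2-TZVP//B3LYP-D3(BJ)/def2-SVP in the gas phase for the 1-iminoethyl member. The computed path with nitrogen on C9 has a reaction energy of 12.3 kcal/mol in electronic energy between the minima at the two ends of the path at ωB97M-V/def2-TZVP//B3LYP-D3(BJ)/def2-SVP in the gas phase for the isocyanato member. With three methyl groups on the neighbouring carbon you find a reaction energy of 11.1 kcal/mol in electronic energy between the minima at the two ends of the path at ωB97M-V/def2-TZVP//B3LYP-D3(BJ)/def2-SVP in the gas phase for the tert-butyl member. The alkyne case comes with a reaction energy of 11.5 kcal/mol in electronic energy between the minima at the two ends of the path at ωB97M-V/def2-TZVP//B3LYP-D3(BJ)/def2-SVP in the gas phase for the prop-1-ynyl member.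

Next, where on the path does the saddle point lie? Here the transition state is central in all four members. And how long are the two bonds to C9 in the three-atom ring? The forming bond can be set out for all four at once, in rising order of the length of C9-N4 at the transition state: the isocyanato member, 1.87 Å, and the prop-1-ynyl member, 1.89 Å, and the 1-iminoethyl member, 1.90 Å, about the same; the tert-butyl member, 1.94 Å. For the breaking bond, the optimised saddle points have C9-C3 measuring 1.91 Å at the transition state of the 1-iminoethyl member and C9-C3 measuring 1.86 Å at the transition state of the isocyanato member. The other two have C9-C3 measuring 1.95 Å at the transition state of the tert-butyl member and C9-C3 measuring 1.88 Å at the transition state of the prop-1-ynyl member.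

Last, the charges on the three ring atoms. One note on definitions comes in here: bond orders are Wiberg bond orders in the IAO basis and charges are IAO charges, at B3LYP-D3(BJ)/def2-SVP. What sits on the carbonyl carbon? The members line up in rising order of the charge on C9 at the transition state: the 1-iminoethyl member, 0.43 e; the prop-1-ynyl member, 0.46 e, and the tert-butyl member, 0.48 e, about the same; the isocyanato member, 0.53 e. The far end of the cyano unit can be set out the same way, in rising order of the charge on N4 at the transition state: the tert-butyl member, -0.26 e; the isocyanato member, -0.23 e, and the prop-1-ynyl member, -0.23 e, and the 1-iminoethyl member, -0.22 e, about the same. That leaves C3, the atom that lets go of C9. The calculation finds C3 with a charge of -0.10 e at the transition state of the 1-iminoethyl member and C3 with a charge of -0.08 e at the transition state of the isocyanato member. In the remaining pair there is C3 with a charge of -0.12 e at the transition state of the tert-butyl member and C3 with a charge of -0.08 e at the transition state of the prop-1-ynyl member.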